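In `O[C:4](O)=[O:7].C[CH2:8]C>>C[CH:8](C)[C:4](O)(O)[OH:7]` the bonds C8-C4 and H8-O7 have to be made and the bond C8-H8 has to be broken. What is called its class here: steps of two public data sets, computed anew, whose bonds form, break and change in order between the same elements and in the same pattern as this one's.

What are the two molecules? `[O:7]=[C:4](O)O` is carbonic acid: one carbon, C4, with a double bond to O7 and single bonds to two hydroxyl groups. `CCC` is propane, a chain of three carbons with hydrogen as its only other element. Neither molecule bears a formal charge.

Where on each molecule does the step act? In propane the reacting carbon is C8, the middle atom of the chain. It carries two methyl groups and two hydrogens, and H8 is one of these two. In carbonic acid the reacting atoms are C4 and O7, the carbon and its doubly bonded oxygen. The two hydroxyl groups on C4 are bystanders as drawn, and their bonds stay as they are. The same goes for the two methyl groups on C8.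

What happens to each bond? C8-H8 breaks, and H8 ends up on O7 through the new bond H8-O7. C8-C4 forms between the two molecules, and C4-O7 drops to a single bond. The two molecules become one.

What do the reacting atoms make at the saddle point? There C8, H8, O7 and C4 form a ring of four atoms.

What is new in the product? In `C[CH:8](C)[C:4](O)(O)[OH:7]` C4 now bears three hydroxyl groups and C8, and C8 bears two methyl groups, one hydrogen and C4.

Gas phase, electronic energies, barriers from the separated molecules; the geometries come from B3LYP-D3(BJ)/def2-SVP. From M06-2X/def2-TZVP to ωB97M-V/def2-TZVP this step's barrier goes from 81.6 kcal/mol to 82.2 kcal/mol: by +0.6 kcal/mol. In its class, 89 steps computed alike, the same change comes to +0.6 kcal/mol in the median and to between -0.9 kcal/mol and +1.2 kcal/mol in eight of ten: this step lies inside that span. A next step of this class computed alike: its barrier at M06-2X/def2-TZVP plus the class's median, give or take 1.5 kcal/mol, is what to expect at ωB97M-V/def2-TZVP: it held in eight of ten or more of these steps. For this step the sum is 82.2 kcal/mol and the barrier at ωB97M-V/def2-TZVP 82.2 kcal/mol: 0.0 kcal/mol apart, within the allowance; taken as it is, the barrier at M06-2X/def2-TZVP misses that at ωB97M-V/def2-TZVP by 0.6 kcal/mol; this step is one of the 89 steps counted.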